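The question: how high is the barrier of the step below, and from what zero and at what level is that height counted? In the diene `[CH2:7]=[CH:3][C:1](=[CH2:2])Br`, a bromine sits on C1, which is bonded to the methylene end C2 and to C3, and C3 carries the methylene end C7. In the imine `C/[N:4]=[CH:9]/C1OCCO1`, N4 bears a methyl group and C9 bears a five-membered ring with two oxygens. Drawn in full, the step is `Br[C:1]([CH:3]=[CH2:7])=[CH2:2].C/[N:4]=[CH:9]/C1OCCO1>>C[N:4]1[CH2:7][CH:3]=[C:1](Br)[CH2:2][C@H:9]1C1OCCO1`. Two bonds form, C2-C9 and C7-N4; C1-C3 rises to a double bond, while C2-C1, C3-C7 and C9-N4 each drop to a single bond. The step drawn here, read from left to right, is a hetero-Diels-Alder reaction of a diene with a heterodienophile.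

The forecaster reasoned that neither the methyl group on N4 nor the acetal ring on C9 activated the imine. The forecaster judged the bromine on C1 no strong activator either. From these structures one would expect the barrier of an essentially unactivated step, above what an electron-poor dienophile would give. The forecaster reasoned that trading two pi bonds for two sigma bonds would be strongly favourable. It expected a smaller gain than in an all-carbon case because it judged the carbon-nitrogen pi bond strong for what the new sigma bond returned.

For the numbers, the level is ωB97M-V/def2-TZVP//B3LYP-D3(BJ)/def2-SVP in the gas phase, the energies are given in electronic energy and a barrier is counted from the separated molecules, unless something else is named. The calculation finds a barrier of 20.0 kcal/mol at ωB97M-V/def2-TZVP//B3LYP-D3(BJ)/def2-SVP in the gas phase, in electronic energy, above the separated molecules. The blind forecast of 28.0 kcal/mol for the barrier in electronic energy above the separated molecules at ωB97M-V/def2-TZVP//B3LYP-D3(BJ)/def2-SVP in the gas phase lies 8.0 kcal/mol over the calculated value.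

A second starting point is the complex of the two partners. The same saddle point carries a barrier of 22.9 kcal/mol at ωB97M-V/def2-TZVP//B3LYP-D3(BJ)/def2-SVP in the gas phase, in electronic energy, above the complex of the two partners. Counted from the complex of the two partners the barrier in electronic energy at B3LYP-D3(BJ)/def2-SVP in the gas phase is 5.8 kcal/mol higher than counted from the separated molecules. The depth of the complex is no sharp number here: in a double-zeta basis close partners borrow each other's basis functions, and that lowers both the complex and the transition state by a few kcal/mol against the separated molecules.

Now the level of theory. With the saddle point and the minima on both sides kept as optimised at B3LYP-D3(BJ)/def2-SVP, the barrier in electronic energy above the separated molecules in the gas phase comes to 11.6 kcal/mol at B3LYP-D3(BJ)/def2-SVP, 23.9 kcal/mol at B3LYP/6-31G(d), 19.0 kcal/mol at M06-2X/def2-TZVP, 15.2 kcal/mol at PBE0-D3(BJ)/def2-TZVP and 20.0 kcal/mol at ωB97M-V/def2-TZVP. Taking the levels in turn, in electronic energy in the gas phase, the change from B3LYP-D3(BJ)/def2-SVP to B3LYP/6-31G(d)//B3LYP-D3(BJ)/def2-SVP raises the barrier, counted from the separated molecules, by 12.3 kcal/mol. Next, in electronic energy in the gas phase, the change from B3LYP-D3(BJ)/def2-SVP to M06-2X/def2-TZVP//B3LYP-D3(BJ)/def2-SVP raises the barrier, counted from the separated molecules, by 7.4 kcal/mol. Then, in electronic energy in the gas phase, the change from B3LYP-D3(BJ)/def2-SVP to PBE0-D3(BJ)/def2-TZVP//B3LYP-D3(BJ)/def2-SVP raises the barrier, counted from the separated molecules, by 3.6 kcal/mol.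

The step leads to the product `CN1CC=C(Br)C[C@H]1C1OCCO1`. The path closes with a reaction energy of -30.5 kcal/mol at ωB97M-V/def2-TZVP//B3LYP-D3(BJ)/def2-SVP in the gas phase, in electronic energy, between the minima at the two ends of the path. The geometry's own method gives a reaction energy of -29.4 kcal/mol at B3LYP-D3(BJ)/def2-SVP in the gas phase, in electronic energy, between the minima at the two ends of the path. The separated species show a reaction energy of -37.3 kcal/mol at ωB97M-V/def2-TZVP//B3LYP-D3(BJ)/def2-SVP in the gas phase, in electronic energy, between the separate, relaxed molecules of the two sides. The blind forecast of -28.0 kcal/mol for the reaction energy in electronic energy between the separate, relaxed molecules of the two sides at ωB97M-V/def2-TZVP//B3LYP-D3(BJ)/def2-SVP in the gas phase lies 9.3 kcal/mol over the calculated value.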